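The question is this: in `C[O:5][CH3:4].N/[CH:2]=[CH:1]\N>>C[O:5][C@H:2](N)[C@H:1](N)[CH3:4]`, which bonds must be made and broken, what sits at the reacting atoms, and what does the barrier of this step say for a next step of its class?

C4-C1 forms, O5-C2 forms, C4-O5 breaks, and C1-C2 drops to a single bond. Sorted by what happens to the bonds, this step stands with steps that start from two molecules, from a public data set, recomputed alike, in which likewise a carbon-carbon bond forms, a carbon-oxygen bond forms, a carbon-oxygen bond breaks and a carbon-carbon double bond becomes a single bond. Membership goes by the changing bonds and by which of them share an atom, not by what else the molecules bear; the largest member has 10 non-hydrogen atoms.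

The first molecule is dimethyl ether: O5 carries two methyl groups, and the carbon of one of them is C4, with its three hydrogens. The second molecule is an alkene of two carbons, C1 and C2, with one amino group and one hydrogen on each; as drawn, the two amino groups stand on the same side of the double bond. At the saddle point the reacting atoms C4, C1, C2 and O5 form a ring of four atoms. The product is one open-chain molecule: C1 now bears the methyl group of C4 beside its amino group and hydrogen, and C2 bears the methoxy group of O5 beside its amino group and hydrogen. Each of these two carbons is a stereocentre as drawn.

Both barriers are electronic energies in the gas phase, counted from the separated molecules, on geometries from B3LYP-D3(BJ)/def2-SVP. Between B3LYP/def2-SVP and B3LYP-D3(BJ)/def2-SVP this step's barrier moves by -6.4 kcal/mol: from 78.8 kcal/mol to 72.4 kcal/mol. Eight of ten of the 179 steps of its class computed alike show a move between -8.1 kcal/mol and -5.2 kcal/mol, with a median of -6.4 kcal/mol: this step lies inside that span. The barrier at B3LYP/def2-SVP with the class's median added came within 1.7 kcal/mol of the barrier at B3LYP-D3(BJ)/def2-SVP in eight of ten or more of these steps: allow for as much on a next step of the class. With nothing added this step's barriers at B3LYP/def2-SVP and at B3LYP-D3(BJ)/def2-SVP lie 6.4 kcal/mol apart; adding the median gives 72.4 kcal/mol and leaves 0.0 kcal/mol: within the allowance. This step belongs to the 179 steps counted.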